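Two bonds to make in `C[C:1](C)=[S+:7][O-:2].C[C:9]#[C:4]C(F)(F)F>>C[C:1]1(C)[S:7][O:2][C:4](C(F)(F)F)=[C:9]1C`: C1-C9 and O2-C4. Nothing gets cut: every pair of atoms bonded in the reactants is still bonded in the product. What changes as drawn is bond order: C1-S7 is a double bond in `CC(C)=[S+][O-]` and drops to a single bond in the product, and C9-C4 is the triple bond of the alkyne `CC#CC(F)(F)F` and drops to a double bond.

Now the atoms, one partner at a time. In `C[C:1](C)=[S+:7][O-:2]`, C1 carries two methyl groups and S7 is bonded to both C1 and O2. S7 has the positive formal charge, O2 the negative one. So the chain C1, S7, O2 has two open ends, C1 and O2, and those are the atoms that take on new bonds. The alkyne has two carbons to offer: C9 carries a methyl group and C4 carries the trifluoromethyl group. The labels fix the pairing: C1 meets C9, the methyl-bearing carbon, and O2 meets C4, the carbon with the trifluoromethyl group.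

At the saddle point the reacting atoms C1, S7, O2, C4 and C9 form a ring of five atoms. Drawn out, `C[C:9]1=[C:4](C(F)(F)F)[O:2][S:7][C:1]1(C)C` has a five-membered ring running C1, S7, O2, C4, C9 and back to C1. C1 keeps its two methyl groups and is now bonded to S7 and C9, four single bonds in all. O2 links S7 to C4, and neither S7 nor O2 carries a formal charge there. The one double bond in the ring is C9-C4, with the methyl group on C9 and the trifluoromethyl group on C4.

Each number in a solvent rests on single points at the gas-phase geometries, in electronic energy at B3LYP-D3(BJ)/def2-SVP, and is set against the gas phase; the barrier is counted from the complex of the two partners; up to 0.5 kcal/mol counts as about the same. C1-C9 and O2-C4 both form in this one step. The calculation gives this step a barrier of 20.7 kcal/mol in the gas phase. In acetonitrile the conductor-like model raises the barrier by 1.9 kcal/mol and SMD raises it by 1.5 kcal/mol. In toluene the conductor-like model raises the barrier by 1.0 kcal/mol and SMD raises it by 0.9 kcal/mol. Of the two solvents in the conductor-like model, acetonitrile gives the higher barrier, by 0.9 kcal/mol. The charges are IAO charges. The labelled atoms are C1, S7 and O2 of `C[C:1](C)=[S+:7][O-:2]` and C9 and C4 of the alkyne: at them C1-C9 and O2-C4 form, C1-S7 drops to a single bond and C9-C4 drops to a double bond. Signs aside, the labelled atoms bear 0.42 e less charge at the transition state than at the reactant end of the path. Of every 100 steps computed alike whose labelled atoms bear over 0.10 e less charge, signs aside, at the transition state, acetonitrile in the conductor-like model lowers the barrier in 31, leaves it about the same in 36 and raises it in 33: this step is one of the 33 with the higher barrier; in SMD acetonitrile raises this step's barrier. A basis as small as def2-SVP describes oxidised sulfur poorly. With the geometries unchanged, a better level, ωB97M-V/def2-TZVP, gives this step a gas-phase barrier of 27.7 kcal/mol.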